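In `[CH:3]1=[CH:6][CH2:5][N:4]=[N:9][CH2:1]1` a six-membered ring holds an azo unit, N4 doubly bonded to N9, and on the opposite side an alkene, C3 doubly bonded to C6. Each nitrogen carries one methylene carbon: C5 sits between N4 and C6, and C1 sits between N9 and C3. Every ring carbon bears hydrogen only, and the two sides of the ring are drawn alike. The products are `[CH2:1]=[CH:3][CH:6]=[CH2:5]` and `[N:4]#[N:9]`, so the changes can be read off atom by atom. C5-N4 breaks and C1-N9 breaks, which frees the two nitrogen atoms as a separate molecule. N9-N4 rises to a triple bond. In the carbon chain that remains, C5-C6 rises to a double bond, C3-C1 rises to a double bond, and C6-C3 drops to a single bond. The whole step reads `[CH:3]1=[CH:6][CH2:5][N:4]=[N:9][CH2:1]1>>[CH:3]([CH:6]=[CH2:5])=[CH2:1].[N:4]#[N:9]`.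

How high is the saddle point of this step, and how does the number depend on the level at which the energy is evaluated? The saddle point and the minima on both sides were optimised at B3LYP-D3(BJ)/def2-SVP, and every other level enters as a single point on those structures. As for the convention, barriers are counted from the reactant at its lowest located minimum; unless something else is named they are given in electronic energy, in the gas phase, at B3LYP-D3(BJ)/def2-SVP. At the geometry's own level the calculation finds a 9.3 kcal/mol barrier in electronic energy above the reactant at its lowest located minimum at B3LYP-D3(BJ)/def2-SVP in the gas phase. The accompanying energy change is a -32.3 kcal/mol reaction energy in electronic energy between the separate, relaxed molecules of the two sides at B3LYP-D3(BJ)/def2-SVP in the gas phase.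

What does the dispersion term contribute? Leaving it out yields a 9.3 kcal/mol barrier in electronic energy above the reactant at its lowest located minimum at B3LYP/def2-SVP//B3LYP-D3(BJ)/def2-SVP in the gas phase. Stated as a shift, at B3LYP-D3(BJ)/def2-SVP, in electronic energy, the D3(BJ) dispersion term moves the barrier, counted from the reactant at its lowest located minimum, by 0.0 kcal/mol, which counts as about the same. The reaction energy is then a -36.3 kcal/mol reaction energy in electronic energy between the separate, relaxed molecules of the two sides at B3LYP/def2-SVP//B3LYP-D3(BJ)/def2-SVP in the gas phase.

The next level differs in both its density functional and its basis set, and it returns an 11.3 kcal/mol barrier in electronic energy above the reactant at its lowest located minimum at M06-2X/6-311+G(d,p)//B3LYP-D3(BJ)/def2-SVP in the gas phase. Against the geometry's own level, in electronic energy in the gas phase, the change from B3LYP-D3(BJ)/def2-SVP to M06-2X/6-311+G(d,p)//B3LYP-D3(BJ)/def2-SVP raises the barrier, counted from the reactant at its lowest located minimum, by 2.1 kcal/mol. For the two sides of the reaction this level has a -36.5 kcal/mol reaction energy in electronic energy between the separate, relaxed molecules of the two sides at M06-2X/6-311+G(d,p)//B3LYP-D3(BJ)/def2-SVP in the gas phase.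

With the same basis set, another single point comes out as a 13.2 kcal/mol barrier in electronic energy above the reactant at its lowest located minimum at ωB97X-D/6-311+G(d,p)//B3LYP-D3(BJ)/def2-SVP in the gas phase. Here in electronic energy in the gas phase, the change from B3LYP-D3(BJ)/def2-SVP to ωB97X-D/6-311+G(d,p)//B3LYP-D3(BJ)/def2-SVP raises the barrier, counted from the reactant at its lowest located minimum, by 3.9 kcal/mol. Its energy change is a -34.3 kcal/mol reaction energy in electronic energy between the separate, relaxed molecules of the two sides at ωB97X-D/6-311+G(d,p)//B3LYP-D3(BJ)/def2-SVP in the gas phase.

The remaining level has a 12.5 kcal/mol barrier in electronic energy above the reactant at its lowest located minimum at ωB97M-V/def2-TZVP//B3LYP-D3(BJ)/def2-SVP in the gas phase. For this one, in electronic energy in the gas phase, the change from B3LYP-D3(BJ)/def2-SVP to ωB97M-V/def2-TZVP//B3LYP-D3(BJ)/def2-SVP raises the barrier, counted from the reactant at its lowest located minimum, by 3.2 kcal/mol. The release of `N#N` is computed as a -37.0 kcal/mol reaction energy in electronic energy between the separate, relaxed molecules of the two sides at ωB97M-V/def2-TZVP//B3LYP-D3(BJ)/def2-SVP in the gas phase.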